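`C[C@H:9]1[CH:8]=[CH:3][CH2:6][N:7]=[N:5]1>>C/[CH:9]=[CH:8]/[CH:3]=[CH2:6].[N:7]#[N:5]`

`Clc1ccc([C@@H:9]2[CH:8]=[CH:3][CH2:6][N:7]=[N:5]2)cc1>>Clc1ccc(/[CH:9]=[CH:8]/[CH:3]=[CH2:6])cc1.[N:7]#[N:5]`

One class holds both reactions shown: taken from left to right as drawn, either one is a retro-Diels-Alder loss of dinitrogen from a 3,6-dihydropyridazine to a diene.

A single group separates the two structures: C9 bears a methyl group in the methyl member and a 4-chlorophenyl group in the 4-chlorophenyl member. On the left-hand side of each reaction stands one molecule, a six-membered ring of four carbons and two nitrogens, closed through C9, C8, C3, C6, N7 and N5. On the right-hand side stand two molecules: an open-chain diene running from C9 to C6, and dinitrogen. C9-N5 and C6-N7 break, which opens the ring and leaves both nitrogens free of carbon. C8-C3 drops to a single bond. C9-C8 rises to a double bond, and C3-C6 rises to a double bond. N7-N5, drawn double in the ring, is a triple bond on the right-hand side. The group sits directly on C9, one of the atoms whose bonds change. On the left-hand side C9 is a ring carbon bound to N5 and C8, and the drawing marks it as a stereocentre. On the right-hand side C9 is one end of the diene, and the group stands trans across the C9-C8 double bond. In the 4-chlorophenyl member a carbon of the benzene ring is joined to C9, and the chlorine sits further off, para to that carbon.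

A difference of 1.0 kcal/mol or less is too close to call; above that, the lower reaction energy is the more negative or less positive one; one definition serves both members: right-hand side less left-hand side, taken between the separate, relaxed molecules of the two sides; gas phase and electronic energy are common to the four reaction energies; reactants and products keep the structures optimised at B3LYP-D3(BJ)/def2-SVP, at whichever level their energy is computed.

At B3LYP-D3(BJ)/def2-SVP, -33.0 kcal/mol is computed as the reaction energy of the methyl member, -37.9 kcal/mol as that of the 4-chlorophenyl member, so that the 4-chlorophenyl member lies 4.9 kcal/mol lower.

For the reaction energy at ωB97M-V/def2-TZVP the calculation returns -37.0 kcal/mol for the methyl member and -40.9 kcal/mol for the 4-chlorophenyl member; the two differ by 3.9 kcal/mol, with the 4-chlorophenyl member the lower.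

The difference, the 4-chlorophenyl member's reaction energy less the methyl member's, is itself a reaction energy: that of a formal exchange, the 4-chlorophenyl member's reaction run forwards and the methyl member's run backwards.

Between B3LYP-D3(BJ)/def2-SVP and ωB97M-V/def2-TZVP the shifts in reaction energy are -4.0 kcal/mol for the methyl member, -3.0 kcal/mol for the 4-chlorophenyl member; the difference reads -4.9 kcal/mol at B3LYP-D3(BJ)/def2-SVP and -3.9 kcal/mol at ωB97M-V/def2-TZVP and so changes by 1.0 kcal/mol.

In this class, where 315 pairs of 253 reactions are counted, this change of level shifts a reaction energy by 4.5 kcal/mol and the difference within a pair by 0.5 kcal/mol, median sizes; in eight pairs out of ten the difference changes by at most 1.2 kcal/mol; for the 240 pairs that can be ranked at B3LYP-D3(BJ)/def2-SVP, the ranking at ωB97M-V/def2-TZVP is the same in 201, reversed in none and too close to call in 39; that count includes this pair.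

If the pair is a new one of this class, take the difference as it stands at B3LYP-D3(BJ)/def2-SVP and use that value at ωB97M-V/def2-TZVP: eight pairs out of ten stay within 1.2 kcal/mol; the lower member stays the lower in 201 of 240 pairs that can be ranked; single reaction energies are shifted at least twice as much, 4.5 kcal/mol against 0.5 kcal/mol in the median; the counts compare one setting with the other and give no verdict on either level.

This pair: a change of 1.0 kcal/mol in the difference, within the 1.2 kcal/mol that covers eight pairs in ten; the 4-chlorophenyl member stays the lower member, at B3LYP-D3(BJ)/def2-SVP and at ωB97M-V/def2-TZVP.

How often such an estimate holds was counted on some computed cases of the class; for further cases it may hold less often.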